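`C/[C:7](=[C:4](\O)[CH-:3]O)[NH+:8]=[CH2:9]`

The bonds change within a ring of five atoms at the saddle point: C3, C4, C7, N8 and C9. The open chain `C/[C:7](=[C:4](\O)[CH-:3]O)[NH+:8]=[CH2:9]` has these atoms in a row. C3 is a carbon with a formal negative charge that bears a hydroxyl group, C4 bears the second hydroxyl group, C7 bears the methyl group, N8 is a nitrogen with a formal positive charge, and C9 is the methylene end.

What has to happen for the chain to become `C[C:7]1=[C:4](O)[CH:3](O)[CH2:9][NH:8]1`? The two ends of the chain meet, and C3-C9 forms. The double bond C9-N8 drops to a single bond, and both formal charges are gone in the product as drawn.

Which convention do the energies carry? Here the level is B3LYP-D3(BJ)/def2-SVP in the gas phase and the energies are given in electronic energy, unless something else is named; a barrier is counted from the minimum at the reactant end of the path. The saddle point and the minima on both sides of it were optimised at that level, and every other level is a single point on those same geometries.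

How high is the climb at the geometry's own level? The ring closure has a barrier of 7.2 kcal/mol in electronic energy above the minimum at the reactant end of the path at B3LYP-D3(BJ)/def2-SVP in the gas phase.

What remains once the dispersion term is left out? The answer is a barrier of 7.5 kcal/mol in electronic energy above the minimum at the reactant end of the path at B3LYP/def2-SVP//B3LYP-D3(BJ)/def2-SVP in the gas phase.

What do the two levels with the triple-zeta basis set give? One single-point evaluation leads to a barrier of 7.1 kcal/mol in electronic energy above the minimum at the reactant end of the path at M06-2X/def2-TZVP//B3LYP-D3(BJ)/def2-SVP in the gas phase. The other yields a barrier of 5.5 kcal/mol in electronic energy above the minimum at the reactant end of the path at ωB97M-V/def2-TZVP//B3LYP-D3(BJ)/def2-SVP in the gas phase.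

Where does the path end in energy? At the geometry's own level the closure comes with a -35.9 kcal/mol reaction energy in electronic energy between the minima at the two ends of the path at B3LYP-D3(BJ)/def2-SVP in the gas phase. The version free of the dispersion term has a -35.7 kcal/mol reaction energy in electronic energy between the minima at the two ends of the path at B3LYP/def2-SVP//B3LYP-D3(BJ)/def2-SVP in the gas phase. Next stands a -42.8 kcal/mol reaction energy in electronic energy between the minima at the two ends of the path at M06-2X/def2-TZVP//B3LYP-D3(BJ)/def2-SVP in the gas phase, and then a -46.4 kcal/mol reaction energy in electronic energy between the minima at the two ends of the path at ωB97M-V/def2-TZVP//B3LYP-D3(BJ)/def2-SVP in the gas phase.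

How much of the barrier belongs to the dispersion term? For this saddle point, at B3LYP-D3(BJ)/def2-SVP, in electronic energy, the D3(BJ) dispersion term moves the barrier, counted from the minimum at the reactant end of the path, by 0.4 kcal/mol, which counts as about the same.

How do the two remaining levels stand against the geometry's own? Set against B3LYP-D3(BJ)/def2-SVP, M06-2X/def2-TZVP//B3LYP-D3(BJ)/def2-SVP moves the barrier, counted from the minimum at the reactant end of the path, by 0.1 kcal/mol, which counts as about the same, both in electronic energy in the gas phase. Set against B3LYP-D3(BJ)/def2-SVP, ωB97M-V/def2-TZVP//B3LYP-D3(BJ)/def2-SVP lowers the barrier, counted from the minimum at the reactant end of the path, by 1.7 kcal/mol, both in electronic energy in the gas phase.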